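I start from the drawing: `FC(F)(F)/[C:6]([CH3:2])=[CH:8]/[CH:3]=[CH:4]/c1ccccc1>>FC(F)(F)[C:6](=[CH2:2])/[CH:8]=[CH:3]\[CH2:4]c1ccccc1`.

H2-C4 has to form and H2-C2 has to break. That makes one bond made and one bond broken, and the same hydrogen sits in both. I read the rest off the two sides. C2-C6 rises to a double bond. C6-C8 drops to a single bond. C8-C3 rises to a double bond. C3-C4 drops to a single bond. I walk the chain to be sure: C2, C6, C8, C3, C4, five carbons in a row. C2 is a methyl carbon on the left side and a methylene end on the right. C6 carries the trifluoromethyl group on both sides. C4 carries the phenyl ring on both sides.

As drawn, from left to right, this step is a [1,5]-sigmatropic hydrogen shift.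

Now I list what stays open. How high is the saddle point between these two sides? How far does that barrier differ from level to level? What is the reaction energy at each level? The drawing answers none of these, so I turn to the calculation. The saddle point and the minima on both sides were optimised at B3LYP-D3(BJ)/def2-SVP. Every other level is a single point on those geometries. I fix the convention before any number: energies are given in electronic energy at B3LYP-D3(BJ)/def2-SVP in the gas phase, unless something else is named, and a barrier is counted from the reactant at its lowest located minimum.

I want the shifts ahead of the barriers themselves. I take the other four levels by name, one after another. In electronic energy in the gas phase, the change from B3LYP-D3(BJ)/def2-SVP to B3LYP/6-31G(d)//B3LYP-D3(BJ)/def2-SVP raises the barrier, counted from the reactant at its lowest located minimum, by 2.9 kcal/mol. On to the next name. In electronic energy in the gas phase, the change from B3LYP-D3(BJ)/def2-SVP to PBE0-D3(BJ)/def2-TZVP//B3LYP-D3(BJ)/def2-SVP lowers the barrier, counted from the reactant at its lowest located minimum, by 1.6 kcal/mol. I move on again. In electronic energy in the gas phase, the change from B3LYP-D3(BJ)/def2-SVP to ωB97M-V/def2-TZVP//B3LYP-D3(BJ)/def2-SVP raises the barrier, counted from the reactant at its lowest located minimum, by 1.5 kcal/mol. One name remains. In electronic energy in the gas phase, the change from B3LYP-D3(BJ)/def2-SVP to ωB97X-D/def2-TZVP//B3LYP-D3(BJ)/def2-SVP raises the barrier, counted from the reactant at its lowest located minimum, by 1.5 kcal/mol.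

Now I write down the barriers themselves, in the same order, with the geometry's own level at the head. With the saddle point and the minima on both sides kept as optimised at B3LYP-D3(BJ)/def2-SVP, the barrier in electronic energy above the reactant at its lowest located minimum in the gas phase comes to 40.2 kcal/mol at B3LYP-D3(BJ)/def2-SVP, 43.0 kcal/mol at B3LYP/6-31G(d), 38.6 kcal/mol at PBE0-D3(BJ)/def2-TZVP, 41.7 kcal/mol at ωB97M-V/def2-TZVP and 41.6 kcal/mol at ωB97X-D/def2-TZVP.

That leaves the energy between the two sides. I keep the same order of levels and note one value at a time. I begin with an 11.5 kcal/mol reaction energy in electronic energy between the separate, relaxed molecules of the two sides at B3LYP-D3(BJ)/def2-SVP in the gas phase. Beside it I put a 12.9 kcal/mol reaction energy in electronic energy between the separate, relaxed molecules of the two sides at B3LYP/6-31G(d)//B3LYP-D3(BJ)/def2-SVP in the gas phase. Next comes an 11.4 kcal/mol reaction energy in electronic energy between the separate, relaxed molecules of the two sides at PBE0-D3(BJ)/def2-TZVP//B3LYP-D3(BJ)/def2-SVP in the gas phase. Then I note an 8.1 kcal/mol reaction energy in electronic energy between the separate, relaxed molecules of the two sides at ωB97M-V/def2-TZVP//B3LYP-D3(BJ)/def2-SVP in the gas phase. My list closes with a 9.0 kcal/mol reaction energy in electronic energy between the separate, relaxed molecules of the two sides at ωB97X-D/def2-TZVP//B3LYP-D3(BJ)/def2-SVP in the gas phase.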